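Look at the two structures with me, `C=[C:7]([OH:5])[N:6]=[C:9]=O` and `C=[C:7]=[N:6][C:9](=O)[OH:5]`, and start where the forecaster started. The forecaster pictured the hydroxyl oxygen O5 wandering from C7 across to C9, with N6 as the hinge between the two carbons. Read the drawn structures and you see what has to happen. The bond C7-O5 breaks. The bond O5-C9 forms. The reacting atoms C7, N6, C9 and O5 close a ring of four atoms at the saddle point.

What spoke for an easy passage? The forecaster reasoned that C9 should take up an oxygen lone pair willingly. It reasoned that N6 could pass electron density from one carbon to the other, so that breaking and making would go on in one motion. What spoke against? The forecaster thought the small ring would be costly, since O5 would have to bridge two carbons that hang on the same nitrogen. It thought the growing cumulated unit would want to be linear, while the ring would force a bend at N6. The forecaster judged that the product would give up a better stabilised group for a poorer one, and that the new acid carbonyl would only partly make up for it. From this weighing came its expected barrier.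

And the geometry? The forecaster expected O5 to hang roughly midway between the carbons, with both distances long. It expected the breaking bond to be the shorter of the two, since the new bond would reach toward a more distant centre. The forecaster assumed the two ends of the path to be of like stability, and it concluded that the saddle point would be central.

Now to the optimised saddle point, one bond at a time. For the bond that forms, the calculation finds an O5-C9 distance of 1.56 Å at the transition state. The forecast of 1.88 Å for O5-C9 was 0.32 Å too long. Where does that bond end up? The product minimum has an O5-C9 distance of 1.34 Å at the product end of the path.

Turn to the bond that breaks. It sets out from a C7-O5 distance of 1.36 Å at the reactant end of the path, and the saddle point shows a C7-O5 distance of 1.82 Å at the transition state. On this length, the forecast of 1.82 Å for C7-O5 was exactly right, which counts as a hit.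

How high is the pass? A word on conventions comes in here: energies are given in electronic energy at ωB97M-V/def2-TZVP//B3LYP-D3(BJ)/def2-SVP in the gas phase, unless something else is named, and a barrier is counted from the minimum at the reactant end of the path. You then get a barrier in electronic energy above the minimum at the reactant end of the path at ωB97M-V/def2-TZVP//B3LYP-D3(BJ)/def2-SVP in the gas phase that comes to 50.0 kcal/mol. The blind forecast of 35.0 kcal/mol for the barrier in electronic energy above the minimum at the reactant end of the path at ωB97M-V/def2-TZVP//B3LYP-D3(BJ)/def2-SVP in the gas phase was 15.0 kcal/mol too low. Across the whole step the computed result is a reaction energy of 9.1 kcal/mol in electronic energy between the minima at the two ends of the path at ωB97M-V/def2-TZVP//B3LYP-D3(BJ)/def2-SVP in the gas phase. At this level the step is more uphill than the forecaster assumed when it took the two ends to be of like stability.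

How far have the bonds come at the top? You need to know what is being counted: charges are IAO charges and bond orders are Wiberg bond orders in the IAO basis, at B3LYP-D3(BJ)/def2-SVP. By that count, O5-C9 has covered 64% of the way to its product bond order at the transition state, and C7-O5 has covered 58% of the way to its product bond order. Over the pair, the two forming and breaking bonds have made 61% of their change in bond order on average. As for where the saddle point lies on the path, the blind forecast that the transition state would be central does not hold: this is a late transition state.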